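How high is the barrier of this step, and from what point is it counted?

Start with what is drawn: `Fc1c(F)c(F)c([C:8]([CH:10]=[C:3]=[O:2])=[O:7])c(F)c1F.C[C:6]#[CH:4]>>C[c:6]1[c:3](=[O:2])[cH:10][c:8](-c2c(F)c(F)c(F)c(F)c2F)[o:7][cH:4]1`. In the first molecule C8 carries the pentafluorophenyl group and the oxygen O7. C8 is joined through C10 to C3, the central ketene carbon, which holds O2. In the alkyne, C4 is the end carbon with its hydrogen, and C6 carries the methyl group. The bonds O7-C4 and C3-C6 form. The product has a six-membered ring.

The step drawn here, read from left to right, is a [4+2] cycloaddition of an alpha-oxoketene with an alkyne to a 4H-pyran-4-one.

From these structures alone, the forecaster judged acyl ketenes to be very reactive four-atom partners. The forecaster reasoned that the pentafluorophenyl group would withdraw electrons and lower the empty orbital of that chain. With a simple alkyne the barrier was expected to stand above that of an electron-rich alkyne and below typical all-carbon additions of alkynes. The reaction should run strongly downhill, with two pi bonds exchanged for two sigma bonds and a conjugated ring as the product.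

Let us fix the ground: what follows is electronic energy at ωB97M-V/def2-TZVP on geometries from B3LYP-D3(BJ)/def2-SVP in the gas phase wherever nothing else is named, with each barrier counted from the separated molecules. The calculation puts this saddle point at a barrier of 23.4 kcal/mol in electronic energy above the separated molecules at ωB97M-V/def2-TZVP//B3LYP-D3(BJ)/def2-SVP in the gas phase. The blind forecast of 21.0 kcal/mol for the barrier in electronic energy above the separated molecules at ωB97M-V/def2-TZVP//B3LYP-D3(BJ)/def2-SVP in the gas phase came out 2.4 kcal/mol too low.

The two partners can also meet in a complex, and that gives a second zero. Counted that way, the step has a barrier of 26.7 kcal/mol in electronic energy above the complex of the two partners at ωB97M-V/def2-TZVP//B3LYP-D3(BJ)/def2-SVP in the gas phase. The same two zeros can be compared with the method that made the geometries. Counted from the complex of the two partners the barrier in electronic energy at B3LYP-D3(BJ)/def2-SVP in the gas phase is 4.8 kcal/mol higher than counted from the separated molecules. Keep basis-set superposition in mind: with a double-zeta basis, partners that sit close use each other's basis functions, so the complex and the saddle point both come out a few kcal/mol too low relative to the separated molecules.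

Now keep the geometries and change the method. With the saddle point and the minima on both sides kept as optimised at B3LYP-D3(BJ)/def2-SVP, the barrier in electronic energy above the separated molecules in the gas phase comes to 15.6 kcal/mol at B3LYP-D3(BJ)/def2-SVP, 23.2 kcal/mol at M06-2X/6-311+G(d,p), 15.2 kcal/mol at PBE0-D3(BJ)/def2-SVP, 20.9 kcal/mol at ωB97X-D/def2-SVP and 23.4 kcal/mol at ωB97M-V/def2-TZVP. Taking the shifts one at a time, set against B3LYP-D3(BJ)/def2-SVP, M06-2X/6-311+G(d,p)//B3LYP-D3(BJ)/def2-SVP raises the barrier, counted from the separated molecules, by 7.6 kcal/mol, both in electronic energy in the gas phase. Next, set against B3LYP-D3(BJ)/def2-SVP, ωB97X-D/def2-SVP//B3LYP-D3(BJ)/def2-SVP raises the barrier, counted from the separated molecules, by 5.4 kcal/mol, both in electronic energy in the gas phase. For the remaining functional, set against B3LYP-D3(BJ)/def2-SVP, PBE0-D3(BJ)/def2-SVP//B3LYP-D3(BJ)/def2-SVP moves the barrier, counted from the separated molecules, by 0.4 kcal/mol, which counts as about the same, both in electronic energy in the gas phase.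

The last thing to vary is the surroundings of the molecules. Going from the gas phase to a conductor-like polarizable continuum model of toluene at B3LYP-D3(BJ)/def2-SVP, in electronic energy, raises the barrier, counted from the separated molecules, by 1.7 kcal/mol, and going from the gas phase to the SMD (solvation model based on density) continuum model of toluene at B3LYP-D3(BJ)/def2-SVP, in electronic energy, raises the barrier, counted from the separated molecules, by 1.8 kcal/mol. With the second solvent, going from the gas phase to a conductor-like polarizable continuum model of acetonitrile at B3LYP-D3(BJ)/def2-SVP, in electronic energy, raises the barrier, counted from the separated molecules, by 3.1 kcal/mol, and going from the gas phase to the SMD (solvation model based on density) continuum model of acetonitrile at B3LYP-D3(BJ)/def2-SVP, in electronic energy, raises the barrier, counted from the separated molecules, by 3.2 kcal/mol.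

That leaves the place where the step leads. The step has a -56.4 kcal/mol reaction energy in electronic energy between the separate, relaxed molecules of the two sides at ωB97M-V/def2-TZVP//B3LYP-D3(BJ)/def2-SVP in the gas phase. The blind forecast of -62.0 kcal/mol for the reaction energy in electronic energy between the separate, relaxed molecules of the two sides at ωB97M-V/def2-TZVP//B3LYP-D3(BJ)/def2-SVP in the gas phase came out 5.6 kcal/mol too low. The path has a -53.1 kcal/mol reaction energy in electronic energy between the minima at the two ends of the path at ωB97M-V/def2-TZVP//B3LYP-D3(BJ)/def2-SVP in the gas phase. The same path shows a -58.1 kcal/mol reaction energy in electronic energy between the minima at the two ends of the path at B3LYP-D3(BJ)/def2-SVP in the gas phase.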